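We begin with what is drawn on the board: `O=[N+]([O-])c1ccc([C:6]2=[CH:2][C:4](=O)[C@H:3]2Cl)cc1>>O=[N+]([O-])c1ccc(/[C:6]([CH:2]=[C:4]=O)=[CH:3]\Cl)cc1`. On the left we have a four-membered ring with a carbonyl group in it and a para-nitrophenyl ring attached to it. Let us walk round that ring. C3 carries the chlorine and one hydrogen, and it is bonded to the carbonyl carbon C4, which carries the oxygen. C2 carries a hydrogen and is the other neighbour of C4. C6 carries the aryl group and is bonded to both C2 and C3. On the right the four-membered ring is gone, the chlorine and its hydrogen are still on C3, and the aryl group is still on C6. Reading across the arrow, C4-C3 breaks. C4-C2 rises to a double bond, C6-C3 rises to a double bond, and C2-C6 drops to a single bond.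

The step drawn here, read from left to right, is an electrocyclic ring opening of a cyclobutenone to a vinylketene.

That gives us one saddle point, and its barrier can be quoted as several numbers, all of them correct. So let us put the questions on the board. How high is the barrier? From which point is it counted? How far does it move when the geometries stay and the level of theory changes? And where does the step lead?

We need a convention before we write down any energy: barriers are counted from the reactant at its lowest located minimum; unless something else is named they are given in electronic energy, in the gas phase, at ωB97M-V/def2-TZVP//B3LYP-D3(BJ)/def2-SVP. With that agreed, the calculation puts the step at a barrier of 25.9 kcal/mol in electronic energy above the reactant at its lowest located minimum at ωB97M-V/def2-TZVP//B3LYP-D3(BJ)/def2-SVP in the gas phase.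

There is one reactant molecule on the board, so we have no pair of partners to pull apart. The path itself has a reactant end, though, and that end is a starting point of its own. For that count we write down a barrier of 25.9 kcal/mol in electronic energy above the minimum at the reactant end of the path at ωB97M-V/def2-TZVP//B3LYP-D3(BJ)/def2-SVP in the gas phase.

Now we keep the structures and change the level of theory. On the geometries optimised at B3LYP-D3(BJ)/def2-SVP, the saddle point's and those of the minima on both sides, the barrier in electronic energy above the reactant at its lowest located minimum in the gas phase comes to 23.0 kcal/mol at B3LYP-D3(BJ)/def2-SVP, 21.7 kcal/mol at B3LYP-D3(BJ)/def2-TZVP, 27.1 kcal/mol at ωB97X-D/6-311+G(d,p) and 25.9 kcal/mol at ωB97M-V/def2-TZVP. We can also set each of two levels against the level of the geometries. For the triple-zeta basis, going from B3LYP-D3(BJ)/def2-SVP to B3LYP-D3(BJ)/def2-TZVP//B3LYP-D3(BJ)/def2-SVP, in electronic energy in the gas phase, lowers the barrier, counted from the reactant at its lowest located minimum, by 1.3 kcal/mol. Beside it we write the second shift: going from B3LYP-D3(BJ)/def2-SVP to ωB97X-D/6-311+G(d,p)//B3LYP-D3(BJ)/def2-SVP, in electronic energy in the gas phase, raises the barrier, counted from the reactant at its lowest located minimum, by 4.1 kcal/mol.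

That leaves the far end of the step. The step ends with a reaction energy in electronic energy between the minima at the two ends of the path at B3LYP-D3(BJ)/def2-SVP in the gas phase that comes to 1.3 kcal/mol. We also note a reaction energy in electronic energy between the minima at the two ends of the path at ωB97M-V/def2-TZVP//B3LYP-D3(BJ)/def2-SVP in the gas phase that comes to 2.4 kcal/mol.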